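Bonds to make and break, reading off `C[C:9]#[N+:2][CH2-:6].C/[CH:3]=[CH:5]/CC#N>>C[C:9]1=[N:2][CH2:6][C@@H:5](CC#N)[C@@H:3]1C`: C9-C3 forms, C6-C5 forms, and C3-C5 drops to a single bond. Nothing in the drawing breaks outright. Two bonds form, so a ring closes, and it has five atoms: C9, N2, C6, C5 and C3. On the left, N2 carries the formal plus charge and C6 the formal minus; the product has no formal charges. In the product, C9 carries a methyl group and is double-bonded to N2, C3 carries a methyl group, and C5 carries the side chain with the cyano group.

The step drawn here, read from left to right, is a 1,3-dipolar cycloaddition of a nitrile ylide to an alkene.

Note on the setup: the saddle point and the minima on both sides were optimised at B3LYP-D3(BJ)/def2-SVP, and every other level here is a single point on those geometries. What I want from this step: how high is the barrier at the geometry's own level? What do the two single-point levels give? How far does each of them sit from the geometry's own value? Convention for these notes: unless something else is named, barriers are counted from the separated molecules and given in electronic energy, in the gas phase, at B3LYP-D3(BJ)/def2-SVP.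

For the climb from the two reactants to the saddle point, the calculation has a 2.7 kcal/mol barrier above the separated molecules, in electronic energy at B3LYP-D3(BJ)/def2-SVP in the gas phase. The next single point brings a 3.0 kcal/mol barrier above the separated molecules, in electronic energy at M06-2X/6-31G(d)//B3LYP-D3(BJ)/def2-SVP in the gas phase. The remaining one yields a 6.9 kcal/mol barrier above the separated molecules, in electronic energy at ωB97X-D/def2-TZVP//B3LYP-D3(BJ)/def2-SVP in the gas phase.

Now the other end of the path, the closed ring against the two reactants, in the same order. Start with a reaction energy that comes to -71.4 kcal/mol between the separate, relaxed molecules of the two sides, in electronic energy at B3LYP-D3(BJ)/def2-SVP in the gas phase. Next comes a reaction energy that comes to -81.6 kcal/mol between the separate, relaxed molecules of the two sides, in electronic energy at M06-2X/6-31G(d)//B3LYP-D3(BJ)/def2-SVP in the gas phase. Then there is a reaction energy that comes to -76.5 kcal/mol between the separate, relaxed molecules of the two sides, in electronic energy at ωB97X-D/def2-TZVP//B3LYP-D3(BJ)/def2-SVP in the gas phase.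

Back to the barrier, for the shifts against the geometry's own level, one single point at a time. Taking the first of them, in electronic energy in the gas phase, the change from B3LYP-D3(BJ)/def2-SVP to M06-2X/6-31G(d)//B3LYP-D3(BJ)/def2-SVP moves the barrier, counted from the separated molecules, by 0.3 kcal/mol: the two values count as about the same. And for the remaining one, in electronic energy in the gas phase, the change from B3LYP-D3(BJ)/def2-SVP to ωB97X-D/def2-TZVP//B3LYP-D3(BJ)/def2-SVP raises the barrier, counted from the separated molecules, by 4.2 kcal/mol.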